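Straight from the drawing: `CS[C:8]([O:7][CH2:4][CH:6]=[CH2:3])=[S:2]>>CS[C:8](=[O:7])[S:2][CH2:3][CH:6]=[CH2:4]`. In the reactant, C8 bears a methylthio group, O7 and the doubly bonded S2. O7 carries the allyl chain: methylene C4, then C6 with its one hydrogen, then terminal methylene C3, which is double-bonded to C6. C3, C4 and C6 bear hydrogens and no other groups. The molecule is an allyl methyl xanthate, with the allyl group on oxygen and the methyl group on sulfur. In the reaction, S2-C3 forms at the terminal carbon of the chain and O7-C4 breaks. C8-O7 rises to a double bond and S2-C8 drops to a single bond. C4-C6 rises to a double bond and C6-C3 drops to a single bond. The reacting atoms form a ring of six atoms at the boat saddle point. New in the product, a dithiocarbonate: a carbonyl at C8, and an allyl chain held on S2 through C3, with C4 as its terminal methylene.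

40 reactions that we have computed ourselves make up a card (a summary in numbers, counted over reactions of one class) of this reaction's class: each is, as drawn, a [3,3] rearrangement of an O-allylic thiono compound to the S-allylic thiolo compound, drawn as one step; all of them start from an O-allylic S-methyl xanthate, N,N-dimethylthionocarbamate, O-methyl thionocarbonate or thionoester, and bear on the allyl part no group, one group on the middle carbon, or two methyl groups on the carbon that bears oxygen or the far end carbon; the card takes, of each reaction, the path that passes through a boat-shaped saddle point. The setting: electronic energy, ωB97M-V/def2-TZVP//B3LYP-D3(BJ)/def2-SVP, the gas phase; a barrier is measured from the minimum at the reactant end of the path. The card's barriers: median 31.5 kcal/mol; eight in ten from 26.7 kcal/mol to 34.3 kcal/mol. How far the median of the others carries as an estimate, the members show: left out in turn and given it, they are missed by 2.1 kcal/mol on the mean; for 65% of them it lies within two kcal/mol. The card's estimate for this reaction, made without it, comes to 31.5 kcal/mol. For this reaction the calculation gives a barrier of 31.3 kcal/mol. That lies inside the span of the card's middle eight tenths. The estimate came out 0.2 kcal/mol too high, a miss smaller than the card's mean error of 2.1 kcal/mol. At the saddle point, the card has S2-C3 between 2.43 Å and 2.67 Å in eight of ten reactions and estimates 2.58 Å; calculated: 2.58 Å; the card has O7-C4 between 1.83 Å and 1.94 Å in eight of ten reactions and estimates 1.90 Å; calculated: 1.91 Å.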